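The forecaster could see the two structures, the bonds that change, the level and the medium, and could see no number of the calculation. The step as drawn is this: `C/[N:9]=[CH:2]/[CH:4]=[C:6](/c1ncco1)[CH3:7]>>C[NH:9]/[CH:2]=[CH:4]\[C:6](c1ncco1)=[CH2:7]`.

The step drawn here, read from left to right, is a [1,5] sigmatropic shift of hydrogen from a methyl group, cis to the imine carbon and facing the lone pair of nitrogen, to the nitrogen of a 1-azadiene, giving a dienamine.

Start with the left side. C7 is a methyl carbon on C6, and C6 also bears an oxazole ring. C6 is double-bonded to C4, C4 is single-bonded to C2, and C2 is double-bonded to N9, which carries a methyl group of its own. H7 moves from C7 to N9, so H7-C7 breaks and H7-N9 forms. C7-C6 rises to a double bond, C4-C2 rises to a double bond, C6-C4 drops to a single bond and C2-N9 drops to a single bond.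

The forecaster reasoned that the cost would come from sharing the hydrogen between two atoms in a cyclic transition state while the double bonds moved. It reasoned that nitrogen would help somewhat, because the forming H7-N9 bond should be strong. The forecaster judged the step to be close to thermoneutral, and it expected the transition state to lie near the middle of the path. It expected H7-C7 to be stretched and H7-N9 to be a little shorter, because bonds from nitrogen to hydrogen should be intrinsically shorter. The forecaster guessed a figure for the barrier and a length for each of the two bonds.

Now the calculation, and first the height of the climb. For the energies, here the level is ωB97M-V/def2-TZVP//B3LYP-D3(BJ)/def2-SVP in the gas phase, energies are told in electronic energy and a barrier is measured from the minimum at the reactant end of the path, save where something else is named. On the geometries optimised at B3LYP-D3(BJ)/def2-SVP, the saddle point's and those of the minima on both sides, the barrier in electronic energy above the minimum at the reactant end of the path in the gas phase comes to 26.5 kcal/mol at B3LYP-D3(BJ)/def2-SVP, 30.1 kcal/mol at B3LYP-D3(BJ)/6-31G(d), 27.8 kcal/mol at ωB97X-D/def2-SVP, 29.4 kcal/mol at ωB97X-D/def2-TZVP and 30.2 kcal/mol at ωB97M-V/def2-TZVP. For the figure itself, the blind forecast of 33.0 kcal/mol for the barrier in electronic energy above the minimum at the reactant end of the path at ωB97M-V/def2-TZVP//B3LYP-D3(BJ)/def2-SVP in the gas phase proved 2.8 kcal/mol too high.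

Next comes the hydrogen in transit. On the carbon side, the computed structures hold H7-C7 at 1.10 Å at the reactant end of the path and H7-C7 at 1.41 Å at the transition state. The forecast of 1.40 Å for H7-C7 proved 0.01 Å too short, which counts as a hit. On the nitrogen side, the calculation has H7-N9 at 1.02 Å at the product end of the path and H7-N9 at 1.31 Å at the transition state. The forecast of 1.33 Å for H7-N9 proved 0.02 Å too long, which counts as a hit.

How far have the bonds come at the saddle point? Before any figure on that, charges are IAO charges and bond orders are Wiberg bond orders in the IAO basis, at B3LYP-D3(BJ)/def2-SVP. The two bonds to hydrogen stand at an H7-C7 bond order of 0.43 at the transition state and an H7-N9 bond order of 0.46. The two links of the chain that end up double show a C7-C6 bond order of 1.30 and a C4-C2 bond order of 1.35. The two that end up single show a C6-C4 bond order of 1.40 and a C2-N9 bond order of 1.53. The moving hydrogen appears as H7 with a charge of 0.15 e at the reactant end of the path and H7 with a charge of 0.21 e at the transition state. The carbon it leaves appears as C7 with a charge of -0.39 e at the reactant end of the path and C7 with a charge of -0.45 e at the transition state. The atom receiving it appears as N9 with a charge of -0.27 e at the reactant end of the path and N9 with a charge of -0.26 e at the transition state.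

In terms of progress, H7-C7 has covered 55% of the way to its product bond order, and H7-N9 has covered 51% of the way to its product bond order. H7-C7 and H7-N9 are about equally far along at the transition state. On average the two forming and breaking bonds stand at 53% of their change in bond order at the transition state, with a synchronicity of 0.97 at the transition state. The path has a single stage. The blind forecast that the transition state would be central holds: this is a central transition state.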